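Start with what hangs on the reacting atoms in the reaction as drawn: `C/[N:9]=[N+:4](\C)[N-:2]c1cc(F)cc(F)c1.Cl[C:7]#[CH:6]>>C[N:9]1[N:4](C)[N:2](c2cc(F)cc(F)c2)[C:7](Cl)=[CH:6]1`. The step drawn here, read from left to right, is a 1,3-dipolar cycloaddition of an azimine to an alkyne.

The azimine on the left is an open chain of three nitrogens. N9, at one end, carries a methyl group and has a double bond to N4, the middle nitrogen. N4 carries a second methyl group and the formal positive charge. N2, at the other end, carries the formal negative charge and a phenyl ring with a fluorine at each of the two meta positions. The alkyne is chloroacetylene, a two-carbon molecule: C7 carries the chlorine, C6 carries the hydrogen, and a triple bond joins them. On the right stands one neutral molecule, a five-membered ring made of three nitrogens in a row and two carbons. Two bonds are new there: N9-C6 joins the methyl-bearing end nitrogen to the hydrogen-bearing carbon, and N2-C7 joins the aryl-bearing nitrogen to the chlorine-bearing carbon. No bond breaks outright. N9-N4 drops to a single bond. C6-C7 is a triple bond on the left and a double bond on the right. The formal charges on N4 and N2 are gone in the product, where each of the three nitrogens has three single bonds.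

One set of geometries, optimised at B3LYP-D3(BJ)/def2-SVP, serves both levels; each reaction energy is taken between the separate, relaxed molecules of the two sides; the comparison is of electronic energies in the gas phase. This step's reaction energy reads -51.2 kcal/mol at B3LYP/def2-SVP and -59.7 kcal/mol at B3LYP-D3(BJ)/def2-SVP; that is a shift of -8.5 kcal/mol. Within the class, over 413 counted steps, shifts run from -9.8 kcal/mol to -6.8 kcal/mol in eight cases of ten, with a median of -8.1 kcal/mol; this step, one of those counted, lies inside that span. For a further step in this class, the class's rule gives that step's reaction energy at B3LYP-D3(BJ)/def2-SVP as the one at B3LYP/def2-SVP less 8.1 kcal/mol; 1.7 kcal/mol is the margin, that span's farthest reach from its median; that margin is on the change of level alone. This step by the rule: -51.2 kcal/mol less 8.1 kcal/mol comes to -59.3 kcal/mol, where B3LYP-D3(BJ)/def2-SVP gives -59.7 kcal/mol; the two values lie 0.4 kcal/mol apart, inside the margin.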